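We begin with what sits on the reacting atoms in the bromo member, drawn here as `Br[c:8]1[n:6][n:7][cH:9][n:11][n:2]1.CO[C:5]#[CH:4]>>CO[C:5]1=[CH:4][C@@H:9]2[N:7]=[N:6][C@@:8]1(Br)[N:2]=[N:11]2`. Ring carbon C8 carries bromine and ring carbon C9 carries a hydrogen. On the alkyne, C5 carries the methoxy group and C4 carries a hydrogen. Two bonds form, C8-C5 and C9-C4. The 2-chlorophenyl member, `Clc1ccccc1-[c:8]1[n:6][n:7][cH:9][n:11][n:2]1.CO[C:5]#[CH:4]>>CO[C:5]1=[CH:4][C@H:9]2[N:7]=[N:6][C@:8]1(c1ccccc1Cl)[N:2]=[N:11]2`, has its aryl group on C8 in place of bromine, and every other atom stays as it was. The one change sits on a reacting atom, C8 itself, which takes up the new bond to C5.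

From the structures, the forecaster reasoned that bromine would pull the ring's empty orbital down. It expected the ortho chlorine to twist the aryl ring out of the tetrazine plane, and it thought that this twist would cost the aryl group its conjugation. The forecaster argued that the aryl group would stand in the path of C5 and its methoxy group. It expected any leftover conjugation to vanish as C8 turns tetrahedral. The forecaster concluded that the bromo member should have the lower barrier, and it put a definite size on the gap between the two.

Energies are given in electronic energy at ωB97M-V/def2-TZVP//B3LYP-D3(BJ)/def2-SVP in the gas phase and a barrier is counted from the separated molecules, unless something else is named. The blind forecast that the bromo member would have the lower barrier does not hold: the barrier in electronic energy above the separated molecules at ωB97M-V/def2-TZVP//B3LYP-D3(BJ)/def2-SVP in the gas phase for the 2-chlorophenyl member, 14.1 kcal/mol, is lower than that for the bromo member, 16.0 kcal/mol. On the size of that gap, the blind forecast of 2.5 kcal/mol for the gap by which the bromo member would lie below the other, both barriers taken in electronic energy above the separated molecules at ωB97M-V/def2-TZVP//B3LYP-D3(BJ)/def2-SVP in the gas phase, came out 4.4 kcal/mol too large. From member to member, the barrier in electronic energy above the separated molecules at ωB97M-V/def2-TZVP//B3LYP-D3(BJ)/def2-SVP in the gas phase of the 2-chlorophenyl member lies 1.9 kcal/mol below that of the bromo member.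

Now we go to the two transition states. The bond orders are of Wiberg's kind, in the IAO basis, at B3LYP-D3(BJ)/def2-SVP. The varied group stands on C8. The bond to ask about now is C8-C5. C8-C5 at the transition state of the 2-chlorophenyl member, 2.57 Å, is shorter than that bond at the transition state of the bromo member, 2.61 Å. Next we set each member's two new bonds side by side. C8-C5 at the transition state of the bromo member, 2.61 Å, is longer than C9-C4, 1.94 Å, and at the transition state of the bromo member, C9-C4 is further along than C8-C5. Turning to the aryl member, C9-C4 at the transition state of the 2-chlorophenyl member, 1.96 Å, is shorter than C8-C5, 2.57 Å, and at the transition state of the 2-chlorophenyl member, C8-C5 is less advanced than C9-C4. The two members are about the same in the C9-C4 distance, the mean share of their change in bond order that the two forming bonds have made and the synchronicity, all at the transition state. On the position along the path, the transition state is early in both members.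

Where does the step end? The reaction energy in electronic energy between the separate, relaxed molecules of the two sides at ωB97M-V/def2-TZVP//B3LYP-D3(BJ)/def2-SVP in the gas phase for the bromo member, -48.1 kcal/mol, is higher than that for the 2-chlorophenyl member, -49.5 kcal/mol. Another pair of barriers comes from the method behind the geometries: the barrier in electronic energy above the separated molecules at B3LYP-D3(BJ)/def2-SVP in the gas phase for the 2-chlorophenyl member, 7.5 kcal/mol, is lower than that for the bromo member, 9.7 kcal/mol.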